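Question: for the ring opening `N[C:9]1=[N:1][C:4](=O)[C:7]1(O)O>>N[C:9]([N+:1]#[C:4][O-])=[C:7](O)O`, what did a forecast made from the structures alone say about the barrier, the length of the breaking bond and the position of the transition state, and what does the calculation give for each?

The forecaster could see the two drawn structures, the list of bonds that change, and the method and medium that were to be applied. It could see no energy, no length, no bond order and no charge.

The structures can be read as follows. The reactant `N[C:9]1=[N:1][C:4](=O)[C:7]1(O)O` is a ring of four atoms, N1, C4, C7 and C9. C9 bears an amino group, C4 bears a carbonyl oxygen, and C7 bears two hydroxyl groups. In the product `N[C:9]([N+:1]#[C:4][O-])=[C:7](O)O` the ring is open. C7-C4 breaks. As drawn, C7-C9 rises to a double bond, C4-N1 rises to a triple bond, and C9-N1 drops to a single bond, as does the bond from C4 to its oxygen. The chain of N1, C4 and the oxygen on C4 is left hanging from C9.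

The forecaster reasoned that opening the tight four-membered ring would release energy. It thought that the product should gain further from conjugation in its two new parts. The forecaster argued that the hydroxyl oxygens on C7 would feed their lone pairs toward C7 as the bond lengthened, and that the amino group on C9 would push electron density toward the forming alkene. In the forecaster's view the lone pair on N1 would lean toward C4 as this carbon left the ring. The forecaster concluded that such help from both sides should keep the barrier below that of a plain cleavage of a four-membered carbon ring. The forecaster inferred that a step expected to run strongly toward the product should have an early transition state. It pictured a breaking bond that would be stretched only a short way past its bonding distance, with a ring that would still be recognisable.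

Now the calculation, beginning with the geometry. At the saddle point the reacting atoms form a ring of four atoms, and the structure has a single imaginary frequency of 457i cm-1. As for the course of the opening, the path has a single stage. The optimised structures have C7-C4 at 1.58 Å at the reactant end of the path and then C7-C4 at 2.15 Å at the transition state. On this length, the forecast of 2.00 Å for C7-C4 came out 0.15 Å too short, which counts as a hit.

The next question is how high the saddle point lies. A convention is needed here: unless something else is named, an energy here is an electronic energy at B3LYP-D3(BJ)/def2-SVP in the gas phase, and a barrier is counted from the minimum at the reactant end of the path. The product side is reached with a reaction energy of -7.7 kcal/mol in electronic energy between the minima at the two ends of the path at B3LYP-D3(BJ)/def2-SVP in the gas phase. Single points on the same geometries give a barrier in electronic energy above the minimum at the reactant end of the path at M06-2X/def2-TZVP//B3LYP-D3(BJ)/def2-SVP in the gas phase that comes to 29.9 kcal/mol. A second functional yields a barrier in electronic energy above the minimum at the reactant end of the path at ωB97M-V/def2-TZVP//B3LYP-D3(BJ)/def2-SVP in the gas phase that comes to 31.0 kcal/mol. The level of the geometry optimisation itself leads to a barrier in electronic energy above the minimum at the reactant end of the path at B3LYP-D3(BJ)/def2-SVP in the gas phase that comes to 25.3 kcal/mol. The blind forecast of 23.0 kcal/mol for the barrier in electronic energy above the minimum at the reactant end of the path at B3LYP-D3(BJ)/def2-SVP in the gas phase came out 2.3 kcal/mol too low.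

What remains is how far the bonds have come at the saddle point. On terms, by bond order is meant the Wiberg bond order in the IAO basis, by charge the IAO charge. The four ring bonds appear as C7-C4 with a bond order of 0.35 at the transition state, C4-N1 with a bond order of 1.44 and C7-C9 with a bond order of 1.16. The fourth is C9-N1 with a bond order of 1.22. For the breaking bond, C7-C4 has made 63% of its change in bond order. Regarding the place of the saddle point on the path, the blind forecast that the transition state would be early does not hold: the transition state is late.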